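The bonds to be made and broken in `C[C:10](=[O:5])[CH:7]=[C:8]=[O:3].Brc1ccc([C:9]#[CH:6])cc1>>C[c:10]1[o:5][c:9](-c2ccc(Br)cc2)[cH:6][c:8](=[O:3])[cH:7]1` can be read off the labels: O5-C9 forms and C8-C6 forms, and no bond breaks outright. The other changes are changes of order. C10-C7 rises to a double bond, O5-C10 drops to a single bond, C7-C8 drops to a single bond, and C9-C6 drops to a double bond. The ketene `C[C:10](=[O:5])[CH:7]=[C:8]=[O:3]` supplies a chain of four heavy atoms: O5, C10, C7 and C8. C8 is the central carbon of the ketene unit, doubly bonded to both C7 and O3. C7 bears one hydrogen and is joined by a single bond to C10, the carbonyl carbon of an acetyl group, which carries the methyl group and O5. The two ends of this chain, O5 and C8, are the atoms that take up new bonds. The alkyne `[CH:6]#[C:9]c1ccc(Br)cc1` supplies the two remaining ring atoms: C6 bears a hydrogen, C9 bears the para-bromophenyl group, and a triple bond joins them. O5 attaches to C9 and C8 attaches to C6, so the aryl group ends up on the carbon next to the ring oxygen. Going round the product `C[c:10]1[cH:7][c:8](=[O:3])[cH:6][c:9](-c2ccc(Br)cc2)[o:5]1`, the ring runs O5, C9, C6, C8, C7, C10 and back to O5, a ring of six atoms. Nothing leaves in this step: every atom of the two reactants is found in the product, and C6 and C7 each bear one hydrogen on both sides of the arrow. As drawn, C8 carries O3 as the ring ketone, C10 carries the methyl group, and C9 carries the aryl group. No structure was relaxed in a solvent: each number there rests on single points at the gas-phase geometries and is set against the gas phase; energies are electronic, at B3LYP-D3(BJ)/def2-SVP, the barrier counted from the complex of the two partners; 0.5 kcal/mol or less counts as about the same. For this step the calculation gives a barrier of 17.4 kcal/mol in the gas phase. For acetonitrile, the conductor-like model lowers the barrier by 0.3 kcal/mol; SMD lowers it by 0.8 kcal/mol: the first counts as about the same as in the gas phase. For toluene, the conductor-like model lowers the barrier by 0.2 kcal/mol; SMD lowers it by 1.4 kcal/mol: the first counts as about the same as in the gas phase. In the conductor-like model the barrier comes out about the same in acetonitrile and in toluene: 0.1 kcal/mol apart. Charges are IAO charges. The labelled atoms are O5, C10, C7, C8 and O3 of the ketene and C9 and C6 of the alkyne, and at them O5-C9 forms, C8-C6 forms, C10-C7 rises to a double bond, O5-C10 drops to a single bond, C7-C8 drops to a single bond, and C9-C6 drops to a double bond. Signs aside, the labelled atoms bear about as much charge at the transition state as at the reactant end of the path. Of every 100 steps computed alike whose labelled atoms bear about as much charge, signs aside, at the transition state, acetonitrile in the conductor-like model lowers the barrier in 46, leaves it about the same in 36 and raises it in 18: this step is one of the 36 with about the same barrier; in SMD acetonitrile lowers this step's barrier.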